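`C=[C:4]([C:7](N)=O)[C:8](O)=[CH2:2]`

The amide carbon C7 and the hydroxyl-bearing carbon C8 both sit on C4 in the reaction as drawn: `C=[C:4]([C:7](N)=O)[C:8](O)=[CH2:2]>>C=[C:4]=[C:8](O)[CH2:2][C:7](N)=O`. The steps classed with this one are steps that start from one molecule, taken from two public data sets and computed anew; they share one pattern of bonds with it: a carbon-carbon bond forms, a carbon-carbon bond breaks, a carbon-carbon single bond becomes a double bond and a carbon-carbon double bond becomes a single bond. In the steps of one class the same bonds change and the same ones share an atom; the members have at most 10 non-hydrogen atoms.

What is the reactant? It is a diene whose chain of four carbons runs from an unlabelled methylene carbon through C4 and C8 to the methylene end C2. C4 has three carbon neighbours: the unlabelled methylene carbon, joined by a double bond, and C7 and C8, each joined by a single bond. C7 is the carbonyl carbon of a primary amide, with its oxygen and its amino nitrogen. C8 carries a hydroxyl group and a double bond to C2.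

Which bonds change? C7-C4 breaks and C7-C2 forms, with C7 as the shared atom. C8-C4 rises to a double bond, and C8-C2 drops to a single bond. The atoms C7, C4, C8 and C2 form a ring of four atoms at the saddle point.

What is new in the product? It is an allene: C4 now bears two double bonds, one to the unlabelled methylene carbon and one to C8. C8 bears the hydroxyl group and a single bond to C2, and C2 is a methylene carbon bonded to the amide carbon C7.

One level throughout, B3LYP-D3(BJ)/def2-SVP, gas phase, geometries and harmonic frequencies included; in this class one molecule passes through the saddle point; each barrier is taken from the minimum at the reactant end of the path. Zero-point energy is what a molecule's vibrations keep at absolute zero; a barrier takes in its change from starting point to saddle point. The electronic barrier of this step, 81.9 kcal/mol, becomes 79.3 kcal/mol with zero-point energy: the correction amounts to -2.6 kcal/mol. 812 steps of the class are counted: their median correction is -2.6 kcal/mol, and four of five run from -3.5 kcal/mol to -1.4 kcal/mol; this step's correction lies inside that range. The rule to carry over: electronic barrier less 2.6 kcal/mol gives the barrier with zero-point energy, within 1.2 kcal/mol for at least four in five counted steps. Applied here the rule yields 79.3 kcal/mol, the calculation 79.3 kcal/mol; that leaves 0.0 kcal/mol, which is inside the margin.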